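I start with what is drawn. The cyano member is `[CH2:3]=[C:4](OC)[O:9][CH2:7]/[CH:2]=[CH:8]/C#N`. The methoxymethyl member is `[CH2:3]=[C:4](OC)[O:9][CH2:7]/[CH:2]=[CH:8]/COC`. In both, the methylene end C3 sits on C4. C4 also carries a methoxy group and O9. O9 is bonded to C7, C7 to C2, and C2 is double-bonded to C8. C8 is the end of that alkene. It carries the one group that differs: a cyano group in one member, a methoxymethyl group in the other. Nothing else differs.

Now I commit to the bonds. C3-C8 forms. O9-C7 breaks. C4-O9 rises to a double bond, and C7-C2 rises to a double bond. C3-C4 drops to a single bond, and C2-C8 drops to a single bond. The products are `C=C[C@@H](C#N)CC(=O)OC` and `C=C[C@H](COC)CC(=O)OC`. At the transition state the reacting atoms form a ring of six atoms, a chair, in both members. The changed group stands directly on an atom that gains a bond.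

What should that group do to the barrier? The forecaster pictured C3 as a strongly nucleophilic carbon attacking C8. The forecaster reasoned that the cyano group would pull electron density out of the alkene. It reasoned that C8 would then accept the new bond more readily, mistaking C8 for the alkene's electrophilic end, which in the cyano member is the far carbon, C2. The forecaster judged that the methoxymethyl group would act roughly like an alkyl group and would not activate the alkene. The forecaster expected the cyano member to have the lower barrier by a moderate margin.

Unless something else is named, an energy here is an electronic energy at ωB97M-V/def2-TZVP on geometries from B3LYP-D3(BJ)/def2-SVP in the gas phase, and a barrier is counted from the reactant at its lowest located minimum. The blind forecast that the cyano member would have the lower barrier does not hold: the barrier in electronic energy above the reactant at its lowest located minimum at ωB97M-V/def2-TZVP//B3LYP-D3(BJ)/def2-SVP in the gas phase for the methoxymethyl member, 23.8 kcal/mol, is lower than that for the cyano member, 27.0 kcal/mol. On the size of the gap, the blind forecast of 2.5 kcal/mol for the gap by which the cyano member would lie below the other, both barriers taken in electronic energy above the reactant at its lowest located minimum at ωB97M-V/def2-TZVP//B3LYP-D3(BJ)/def2-SVP in the gas phase, came out 5.7 kcal/mol too large. Going from the cyano group to the methoxymethyl group on C8, the barrier in electronic energy above the reactant at its lowest located minimum at ωB97M-V/def2-TZVP//B3LYP-D3(BJ)/def2-SVP in the gas phase of the methoxymethyl member lies 3.2 kcal/mol below that of the cyano member.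

Now each transition state, one at a time. Bond orders are Wiberg bond orders in the IAO basis and charges are IAO charges, at B3LYP-D3(BJ)/def2-SVP. The changed group sits on C8, and the question there is C3-C8. The other question is O9-C7. I set these two bonds side by side in the cyano member. O9-C7 is further along than C3-C8 at the transition state of the cyano member. Then the methoxymethyl member, with the same two bonds. O9-C7 is further along than C3-C8 at the transition state of the methoxymethyl member. Where on the path do these saddle points sit? The transition state is early in both members.

Next, the charges on the two carbons joined by the new bond. The carbon with the changed group comes up now: the charge on C8 at the transition state of the methoxymethyl member, -0.08 e, is more positive than that at the transition state of the cyano member, -0.13 e. Across the new bond, the charge on C3 at the transition state of the cyano member, -0.34 e, is more positive than that at the transition state of the methoxymethyl member, -0.37 e. The two members are about the same in the mean share of their change in bond order that the two forming and breaking bonds have made, the charge on O9, the charge on C7 and the synchronicity, all at the transition state.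

Where does the step end? The reaction energy in electronic energy between the separate, relaxed molecules of the two sides at ωB97M-V/def2-TZVP//B3LYP-D3(BJ)/def2-SVP in the gas phase for the methoxymethyl member, -37.1 kcal/mol, is lower than that for the cyano member, -33.2 kcal/mol. One further comparison of the two barriers: the barrier in electronic energy above the reactant at its lowest located minimum at B3LYP-D3(BJ)/def2-SVP in the gas phase for the methoxymethyl member, 19.5 kcal/mol, is lower than that for the cyano member, 21.7 kcal/mol.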